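The ketene end of `C[C:5](/[CH:4]=[C:9](/c1cccc(C#N)c1)[CH:1]=[CH2:3])=[C:8]=O` has C8 double-bonded to the oxygen and to C5, and C5 carries a methyl group. At the opposite end of the chain, C3 is a methylene end, double-bonded to C1, which bears one hydrogen. Between C5 and C1 stand C4, with one hydrogen, and C9, which carries a phenyl ring with a cyano group meta to the point of attachment. The chain runs C8, C5, C4, C9, C1, C3, with double bonds between C8 and C5, between C4 and C9, and between C1 and C3. The product is `C[C:5]1=[CH:4][C:9](c2cccc(C#N)c2)=[CH:1][CH2:3][C:8]1=O`, a ring of six carbons with C8 as its ketone carbon. The step drawn here, read from left to right, is a six-electron ring closure of a dienylketene to a cyclohexa-2,4-dienone. One new bond is drawn: C8-C3 forms between the ketene carbon and the methylene end. C8-C5 drops to a single bond, C4-C9 drops to a single bond, and C1-C3 drops to a single bond. C5-C4 rises to a double bond, and C9-C1 rises to a double bond. The ketone carbon C8 is flanked in the product by the methylene carbon C3 and the methyl-bearing C5, and the cyanophenyl group stands on C9, an inner carbon of the two ring double bonds. Barriers are told in electronic energy, at B3LYP-D3(BJ)/def2-SVP; the geometries are those optimised in the gas phase, and a solvent model enters by single-point energies on them; barriers are heights above the minimum at the reactant end of the path. From the gas phase to a conductor-like polarizable continuum model of toluene this step's barrier goes from 6.5 kcal/mol to 6.2 kcal/mol, and the shift is -0.3 kcal/mol. Among the steps counted for the class, 67 in all, the median shift of the barrier is -0.2 kcal/mol; eight of ten lie between -0.3 kcal/mol and -0.1 kcal/mol; this step belongs to those counted and lies at the lower edge of that span. Where a further step of this class comes in, the class's rule gives that step's barrier in the conductor-like model of toluene as the one in the gas phase less 0.2 kcal/mol, the margin being 0.1 kcal/mol, the farthest that the span runs from its median; the margin is on the shift alone, not on how true the continuum model is. Worked through for this step, 6.5 kcal/mol less 0.2 kcal/mol equals 6.3 kcal/mol, while the conductor-like model of toluene gives 6.2 kcal/mol, and that leaves 0.1 kcal/mol, inside the margin; the barrier in the gas phase, left as it is, lies 0.3 kcal/mol from the value computed in the conductor-like model of toluene.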